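`CO[C:5](=[CH2:4])[CH2:7][O:1][CH-:2][c:6]1ccccc1`

C4-C2 has to form and C7-O1 has to break. Note to self: write the skeleton out, `CO[C:5](=[CH2:4])[CH2:7][O:1][CH-:2][c:6]1ccccc1` to `CO[C:5]([CH2:4][C@H:2]([O-:1])[c:6]1ccccc1)=[CH2:7]`, and walk along it. C2 carries the formal negative charge, the phenyl ring through C6, and O1. O1 is joined to C7, C7 to C5, and C5 carries the methoxy group and the double bond to C4. So C2 has to bond to the methylene end C4, and O1 has to come away from C7. In the same step, C5-C7 rises to a double bond and C4-C5 drops to a single bond. In the drawn product the negative charge stands on O1, which stays on C2, and the methoxy group stays on C5.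

The saddle point of this step and the minima on both sides were optimised at B3LYP-D3(BJ)/def2-SVP in gas phase. Every other level in these notes is a single point on those geometries. Things to pin down: how high is the barrier at the level of the geometry? What do the other levels give for this same saddle point? What reaction energy goes with each level? And how far does each barrier stand from the geometry's own number?

Energies are given in electronic energy at B3LYP-D3(BJ)/def2-SVP in the gas phase, unless something else is named, and a barrier is counted from the reactant at its lowest located minimum. To start, the calculation gives a barrier of 7.1 kcal/mol in electronic energy above the reactant at its lowest located minimum at B3LYP-D3(BJ)/def2-SVP in the gas phase. I take the levels one functional after another. Next comes a barrier of 9.5 kcal/mol in electronic energy above the reactant at its lowest located minimum at PBE0-D3(BJ)/def2-SVP//B3LYP-D3(BJ)/def2-SVP in the gas phase. After that, the saddle point carries a barrier of 13.2 kcal/mol in electronic energy above the reactant at its lowest located minimum at ωB97X-D/def2-SVP//B3LYP-D3(BJ)/def2-SVP in the gas phase. The same name with another basis set brings a barrier of 12.0 kcal/mol in electronic energy above the reactant at its lowest located minimum at ωB97X-D/def2-TZVP//B3LYP-D3(BJ)/def2-SVP in the gas phase. Last in my order, with its own name and its own basis set, stands a barrier of 11.6 kcal/mol in electronic energy above the reactant at its lowest located minimum at M06-2X/6-31G(d)//B3LYP-D3(BJ)/def2-SVP in the gas phase.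

Now the product side of the step, in the same order. The level of the geometry comes with a -24.9 kcal/mol reaction energy in electronic energy between the separate, relaxed molecules of the two sides at B3LYP-D3(BJ)/def2-SVP in the gas phase. The next single point carries a -25.9 kcal/mol reaction energy in electronic energy between the separate, relaxed molecules of the two sides at PBE0-D3(BJ)/def2-SVP//B3LYP-D3(BJ)/def2-SVP in the gas phase. After it stands a -26.7 kcal/mol reaction energy in electronic energy between the separate, relaxed molecules of the two sides at ωB97X-D/def2-SVP//B3LYP-D3(BJ)/def2-SVP in the gas phase. The list continues with a -28.6 kcal/mol reaction energy in electronic energy between the separate, relaxed molecules of the two sides at ωB97X-D/def2-TZVP//B3LYP-D3(BJ)/def2-SVP in the gas phase. It closes on a -26.0 kcal/mol reaction energy in electronic energy between the separate, relaxed molecules of the two sides at M06-2X/6-31G(d)//B3LYP-D3(BJ)/def2-SVP in the gas phase.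

Back to the barrier, for the last question on my list, with the levels still in that order. To begin, going from B3LYP-D3(BJ)/def2-SVP to PBE0-D3(BJ)/def2-SVP//B3LYP-D3(BJ)/def2-SVP, in electronic energy in the gas phase, raises the barrier, counted from the reactant at its lowest located minimum, by 2.4 kcal/mol. Next, going from B3LYP-D3(BJ)/def2-SVP to ωB97X-D/def2-SVP//B3LYP-D3(BJ)/def2-SVP, in electronic energy in the gas phase, raises the barrier, counted from the reactant at its lowest located minimum, by 6.0 kcal/mol. Then, going from B3LYP-D3(BJ)/def2-SVP to ωB97X-D/def2-TZVP//B3LYP-D3(BJ)/def2-SVP, in electronic energy in the gas phase, raises the barrier, counted from the reactant at its lowest located minimum, by 4.9 kcal/mol. Finally, going from B3LYP-D3(BJ)/def2-SVP to M06-2X/6-31G(d)//B3LYP-D3(BJ)/def2-SVP, in electronic energy in the gas phase, raises the barrier, counted from the reactant at its lowest located minimum, by 4.4 kcal/mol.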